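The forecaster thought first of the methoxy group on the four-carbon chain. The step is drawn as `CO[C:9]([CH:7]=[CH2:1])=[CH2:3].CO/[CH:5]=[CH:6]/C=O>>CO[C:9]1=[CH:7][CH2:1][C@H:6](C=O)[C@@H:5](OC)[CH2:3]1`.

The step drawn here, read from left to right, is a Diels-Alder reaction. Partner A is `[CH2:1]=[CH:7][C:9](=[CH2:3])OC`, which bears C1, C3, C7 and C9, and partner B is `CO/[CH:5]=[CH:6]/C=O`, which bears C5 and C6.

Partner A carries its methoxy group on C9, and its two ends are C1 and C3. Partner B carries a methoxy group on C5 and a formyl group on C6. Two bonds form, C1-C6 and C3-C5, and a six-membered ring closes. In the same step C7-C9 rises to a double bond, while C1-C7, C9-C3 and C6-C5 each drop to a single bond.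

Which new bond should be the shorter one at the transition state? The forecaster mistakenly reasoned that the methoxy group on C9 would push density toward C1, though that group in fact pushes density toward C3. From that mistake it reasoned that C1 should be the most nucleophilic carbon of partner A, when really C3 is. The forecaster expected C1 to attack C6, the carbon beside the formyl group, mistaking C6 for partner B's electrophilic alkene carbon, which is C5. The forecaster argued that the methoxy groups on C9 and C5 would each disfavour the second contact, but was wrong about the group on C9, which favours that contact by making C3 nucleophilic. The forecaster concluded that C1-C6 would be the short bond and that C3-C5 would be the long one.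

How high should the barrier be? The forecaster judged that partner A would be activated by its methoxy group. The forecaster thought the formyl group would withdraw and the methoxy group on C5 would donate. It inferred that partner B would be only moderately electrophilic. From that balance the forecaster inferred one figure for the barrier.

And the look of the transition state? The forecaster expected an early transition state. It reasoned that C3 and C5 would show little rehybridization.

Where do the new bonds stand in the calculation? The saddle point is endo, with the formyl group s-cis to the reacting C6-C5 double bond. The finished ring has a C1-C6 distance of 1.54 Å at the product end of the path and a C3-C5 distance of 1.53 Å. The saddle point itself has a C1-C6 distance of 2.91 Å at the transition state. The forecast of 2.15 Å for C1-C6 turned out 0.76 Å too short. Next comes a C3-C5 distance of 1.94 Å. The forecast of 2.60 Å for C3-C5 turned out 0.66 Å too long.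

How far have the bonds come at that point? The charges are IAO charges and the bond orders are of Wiberg's kind, in the IAO basis, at B3LYP-D3(BJ)/def2-SVP. The new bonds show a bond order of 0.13 for C1-C6 at the transition state and a bond order of 0.54 for C3-C5. Inside partner A the optimised structure has a bond order of 1.21 for C7-C9, a bond order of 1.70 for C1-C7 and a bond order of 1.32 for C9-C3. Partner B has a bond order of 1.27 for C6-C5. C1-C6 has made 13% of its change in bond order, and C3-C5 has made 54% of its change in bond order. On average the two forming bonds stand at 33% of their change in bond order. The blind forecast that the transition state would be early holds: this is an early transition state.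

What is the sequence along the path? Along the path the bonds change in one stage, and along the path C3-C5 changes before C1-C6.

What passes between the two molecules? Partner A has given up 0.23 e of charge at the transition state, and partner B has taken up 0.23 e of charge at the transition state.

What does this shape cost? Energies are given in electronic energy at ωB97M-V/def2-TZVP//B3LYP-D3(BJ)/def2-SVP in the gas phase and a barrier is counted from the separated molecules, unless something else is named. The 19.7 kcal/mol of electronic energy to distort partner A, the 17.6 kcal/mol of electronic energy to distort partner B and the electronic interaction energy of -23.6 kcal/mol between them add up to the barrier of 13.7 kcal/mol in electronic energy above the separated molecules at B3LYP-D3(BJ)/def2-SVP in the gas phase.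

And the step as a whole? The calculation puts it at a -38.0 kcal/mol reaction energy in electronic energy between the separate, relaxed molecules of the two sides at ωB97M-V/def2-TZVP//B3LYP-D3(BJ)/def2-SVP in the gas phase.

How high is the barrier across the methods tried? With the saddle point and the minima on both sides kept as optimised at B3LYP-D3(BJ)/def2-SVP, the barrier in electronic energy above the separated molecules in the gas phase comes to 13.7 kcal/mol at B3LYP-D3(BJ)/def2-SVP, 12.2 kcal/mol at PBE0-D3(BJ)/def2-SVP, 16.5 kcal/mol at PBE0-D3(BJ)/def2-TZVP, 17.2 kcal/mol at ωB97X-D/def2-SVP and 21.2 kcal/mol at ωB97M-V/def2-TZVP. The blind forecast of 20.0 kcal/mol for the barrier in electronic energy above the separated molecules at ωB97M-V/def2-TZVP//B3LYP-D3(BJ)/def2-SVP in the gas phase turned out 1.2 kcal/mol too low, which counts as a hit.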